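`CN1[CH2:3][C:6](c2ccco2)=[C:2](C)[CH2:4]1`

Let us start with what the drawing gives us. We have a five-membered ring holding one nitrogen, and that nitrogen carries a methyl group. On either side of the nitrogen stands a methylene carbon, C3 on one side and C4 on the other. C3 is bonded to C6, and C6 carries a furan ring. C4 is bonded to C2, and C2 carries a methyl group. C6 and C2 share the ring's carbon-carbon double bond. So each of the two reacting carbons has the nitrogen on one side and a carbon of the double bond on the other.

We write the step out in full: `CN1[CH2:3][C:6](c2ccco2)=[C:2](C)[CH2:4]1>>Cn1[cH:3][c:6](-c2ccco2)[c:2](C)[cH:4]1.[H][H]`.

The step drawn here, read from left to right, is a loss of dihydrogen from a five-membered ring (a 1,4-elimination across the ring).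

H3 leaves C3 and H4 leaves C4, and the two hydrogens end up bonded to each other as a free molecule. In the drawing, then, one bond forms and two break: H3-H4 forms, H3-C3 and C4-H4 break. The ring on the right keeps all five of its atoms, and C3 and C4 each keep one hydrogen.

For the bonds we talk about, the charges are IAO charges and the bond orders are of Wiberg's kind, in the IAO basis. In a Kekulé drawing of the ring on the right, C3-C6 and C2-C4 gain double-bond character and C6-C2 drops to a single bond. The energy along the way stays open, and so does the place of the saddle point.

From here on, read every energy as electronic energy at B3LYP-D3(BJ)/def2-SVP in the gas phase unless the sentence names something else, and every barrier as measured from the minimum at the reactant end of the path.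

We walk along the path from the reactant end. The bonds to look at are H3-C3, C4-H4 and H3-H4: at 27% of the stretch of the path in which the bonds change the electronic energy at B3LYP-D3(BJ)/def2-SVP in the gas phase is 44.1 kcal/mol above the minimum at the reactant end of the path, with H3-H4 at 1.27 Å (bond order 0.24), H3-C3 at 1.40 Å (0.63), C4-H4 at 1.43 Å (0.61).

Where on this stretch does the transition state lie? The transition state lies at 36% of the stretch of the path in which the bonds change. How high does the path stand at that place? The calculation gives a barrier in electronic energy above the minimum at the reactant end of the path at B3LYP-D3(BJ)/def2-SVP in the gas phase that comes to 47.1 kcal/mol, next to a barrier in electronic energy above the minimum at the reactant end of the path at ωB97M-V/def2-TZVP//B3LYP-D3(BJ)/def2-SVP in the gas phase that comes to 49.3 kcal/mol. How far have the three bonds come on their way at that place? Early or late is judged here by the bond orders: on average the three forming and breaking bonds have come 46% of their way at the transition state (early under 40%, late over 60%), which makes it central; the place on the way, in per cent of the stretch, is a second measure. The path runs in one stage.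

We go on along the path and keep H3-H4 in view: at 50% of the stretch of the path in which the bonds change the electronic energy at B3LYP-D3(BJ)/def2-SVP in the gas phase is 42.6 kcal/mol above the minimum at the reactant end of the path, with H3-H4 at 0.90 Å (bond order 0.65), H3-C3 at 1.64 Å (0.27), C4-H4 at 1.67 Å (0.25). The point at 50% of that stretch is not the path's end: its energy stands 36.5 kcal/mol above the minimum at the product end of the path. The calculation finds a reaction energy in electronic energy between the minima at the two ends of the path at B3LYP-D3(BJ)/def2-SVP in the gas phase that comes to 6.1 kcal/mol.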